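`C[C:9]#[N+:1][S-:6].C[C:8](C)=[CH:3]c1ccco1`

Study note on what "the barrier" means for a single saddle point. Start with the drawing. C9 carries a methyl group and is triple-bonded to N1, which bears the formal plus charge, and S6 sits on N1 with the formal minus charge. On the other partner, C8 carries two methyl groups and is double-bonded to C3, which carries one hydrogen and a furan ring. The whole change as drawn is `C[C:9]#[N+:1][S-:6].C[C:8](C)=[CH:3]c1ccco1>>C[C:9]1=[N:1][S:6][C@@H:3](c2ccco2)[C:8]1(C)C`.

As drawn, from left to right, this step is a 1,3-dipolar cycloaddition of a nitrile sulfide to an alkene.

The new bonds are C9-C8 and S6-C3, while C9-N1 drops to a double bond and C8-C3 drops to a single bond. The product as drawn holds a five-membered ring with nitrogen and sulfur side by side.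

From the structures one would expect a high-energy, weakly bound dipole to keep the intrinsic barrier low. The forecaster reasoned that bonding to the dimethylated C8 would make a quaternary centre and work against that. The forecaster expected the reaction to release energy, since two new single bonds replace two pi bonds and the dipole sheds its charge separation. It reasoned that a carbon-sulfur bond weaker than a carbon-carbon bond would take some of that back.

One convention for the numbers: what follows is electronic energy at ωB97M-V/def2-TZVP on geometries from B3LYP-D3(BJ)/def2-SVP in the gas phase wherever nothing else is named, with each barrier counted from the separated molecules. The calculation puts the saddle point at a 14.4 kcal/mol barrier in electronic energy above the separated molecules at ωB97M-V/def2-TZVP//B3LYP-D3(BJ)/def2-SVP in the gas phase. The blind forecast of 13.0 kcal/mol for the barrier in electronic energy above the separated molecules at ωB97M-V/def2-TZVP//B3LYP-D3(BJ)/def2-SVP in the gas phase was 1.4 kcal/mol too low, which counts as a hit.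

Now walk that one saddle point through the kinds of energy. Zero-point energy comes first, with a 15.4 kcal/mol barrier in electronic energy with zero-point energy above the separated molecules at ωB97M-V/def2-TZVP//B3LYP-D3(BJ)/def2-SVP in the gas phase. The enthalpy of activation is the heat content of the saddle point minus that of the reactants: electronic energy plus zero-point energy plus the thermal energy of motion and the pressure-volume term. For this step the enthalpy entry is a 14.9 kcal/mol barrier in enthalpy above the separated molecules at ωB97M-V/def2-TZVP//B3LYP-D3(BJ)/def2-SVP in the gas phase. Free energy then brings a 27.4 kcal/mol barrier in free energy (harmonic, 1 atm) above the separated molecules at ωB97M-V/def2-TZVP//B3LYP-D3(BJ)/def2-SVP in the gas phase. Handling the low modes after Grimme gives a 28.2 kcal/mol barrier in free energy (low modes after Grimme, 1 atm) above the separated molecules at ωB97M-V/def2-TZVP//B3LYP-D3(BJ)/def2-SVP in the gas phase. The standard state is the last switch, and the harmonic treatment there has a 25.5 kcal/mol barrier in free energy (harmonic, 1 M) above the separated molecules at ωB97M-V/def2-TZVP//B3LYP-D3(BJ)/def2-SVP in the gas phase. The Grimme treatment there has a 26.3 kcal/mol barrier in free energy (low modes after Grimme, 1 M) above the separated molecules at ωB97M-V/def2-TZVP//B3LYP-D3(BJ)/def2-SVP in the gas phase.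

Next question: where does the count start? A second count comes to a 22.4 kcal/mol barrier in electronic energy above the complex of the two partners at ωB97M-V/def2-TZVP//B3LYP-D3(BJ)/def2-SVP in the gas phase. The enthalpy entry from this zero is a 21.5 kcal/mol barrier in enthalpy above the complex of the two partners at ωB97M-V/def2-TZVP//B3LYP-D3(BJ)/def2-SVP in the gas phase. With the Grimme treatment, the same zero carries a 24.6 kcal/mol barrier in free energy (low modes after Grimme, 1 atm) above the complex of the two partners at ωB97M-V/def2-TZVP//B3LYP-D3(BJ)/def2-SVP in the gas phase. Counted from the complex of the two partners the barrier in electronic energy at B3LYP-D3(BJ)/def2-SVP in the gas phase is 9.5 kcal/mol higher than counted from the separated molecules. Keep basis-set superposition in mind: with a double-zeta basis, partners that sit close use each other's basis functions, so the complex and the saddle point both come out a few kcal/mol too low relative to the separated molecules.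

Last, where the step leads. The two sides have a reaction energy in electronic energy between the separate, relaxed molecules of the two sides at ωB97M-V/def2-TZVP//B3LYP-D3(BJ)/def2-SVP in the gas phase that comes to -47.3 kcal/mol. The blind forecast of -47.0 kcal/mol for the reaction energy in electronic energy between the separate, relaxed molecules of the two sides at ωB97M-V/def2-TZVP//B3LYP-D3(BJ)/def2-SVP in the gas phase was 0.3 kcal/mol too high, which counts as a hit. The path has a reaction energy in electronic energy between the minima at the two ends of the path at ωB97M-V/def2-TZVP//B3LYP-D3(BJ)/def2-SVP in the gas phase that comes to -38.8 kcal/mol. The same path also has a reaction energy in electronic energy between the minima at the two ends of the path at B3LYP-D3(BJ)/def2-SVP in the gas phase that comes to -27.5 kcal/mol.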